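How far does the barrier of this step depend on the kind of calculation, and what should I allow for on a next one?

Start with what sits at the reacting atoms as drawn, `O[N:7]=[CH2:9].C/[CH:3]=[CH:1]\C>>C[C@@H:3]1[CH2:9][N:7](O)[C@@H:1]1C`: a hydroxyl group on N7, two hydrogens on C9, and one methyl group and one hydrogen on each of C1 and C3. In this step, as in every member of its class, a carbon-carbon bond forms, a carbon-nitrogen bond forms, a carbon-carbon double bond becomes a single bond and a carbon-nitrogen double bond becomes a single bond; the members are steps that start from two molecules, all from a public data set and recomputed here. Membership goes by the changing bonds and by which of them share an atom, not by what else the molecules bear; the largest member has 10 non-hydrogen atoms.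

One molecule, `[CH2:9]=[N:7]O`, is the oxime of formaldehyde, with N7 double-bonded to C9. The other, `C/[CH:3]=[CH:1]\C`, is an alkene drawn cis, with C1 double-bonded to C3 and its two methyl groups on the same side of that bond. Two bonds form: C3-C9 forms between an alkene carbon and the methylene carbon, and C1-N7 forms between the other alkene carbon and the nitrogen. C1-C3 drops to a single bond, and C9-N7 drops to a single bond. At the saddle point the reacting atoms form a ring of four atoms. The product, `C[C@@H:3]1[CH2:9][N:7](O)[C@@H:1]1C`, holds a new four-membered ring, an azetidine, in which N7 bears the hydroxyl group and two ring carbons, and C1 and C3 are each a stereocentre.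

Electronic energies in the gas phase, barriers from the separated molecules; both levels on geometries from B3LYP-D3(BJ)/def2-SVP. From M06-2X/def2-TZVP to ωB97M-V/def2-TZVP this step's barrier goes from 67.8 kcal/mol to 68.3 kcal/mol: by +0.5 kcal/mol. For that change the class's median is -1.0 kcal/mol over 85 steps computed alike; eight of ten lie between -2.0 kcal/mol and -0.4 kcal/mol; this step lies over the upper end of that span. The barrier at ωB97M-V/def2-TZVP of a next step computed alike is estimated by its barrier at M06-2X/def2-TZVP with the class's median added, give or take 1.0 kcal/mol: in the class itself that held for eight of ten or more of the steps. Left as it stands, this step's 67.8 kcal/mol at M06-2X/def2-TZVP lies 0.5 kcal/mol from its barrier at ωB97M-V/def2-TZVP; with the median added the sum reads 66.8 kcal/mol and misses by 1.5 kcal/mol: outside the allowance; here the barrier at M06-2X/def2-TZVP taken as it is lies nearer than the sum. The 85 steps counted include this step.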